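The bonds to make and break in `[CH2:2]=[S+:7][O-:1].C/[CH:3]=[CH:9]\c1cccc(C#N)c1>>C[C@@H:3]1[O:1][S:7][CH2:2][C@@H:9]1c1cccc(C#N)c1` come straight off the labels. C2-C9 forms. O1-C3 forms. C2-S7 drops to a single bond, and C9-C3 drops to a single bond. S7-O1 is drawn single on both sides.

Start with the sulfur partner, `[CH2:2]=[S+:7][O-:1]`. It is a chain of three heavy atoms: the methylene end C2, then S7, then O1. C2 is double-bonded to S7, S7 carries the formal plus and O1 carries the formal minus. The two ends of this chain, C2 and O1, are the atoms that take on new partners. The other partner, `C/[CH:3]=[CH:9]\c1cccc(C#N)c1`, has its reacting double bond between C3 and C9. C3 carries the methyl group and C9 carries the benzene ring, and these two groups are drawn on the same side of the double bond. The cyano group stands on that ring, meta to C9, and none of its bonds change.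

Which end goes where can be read from the product, `C[C@@H:3]1[O:1][S:7][CH2:2][C@@H:9]1c1cccc(C#N)c1`: C2 is bonded to C9, the carbon with the benzene ring, and O1 is bonded to C3, the carbon with the methyl group. Reading round the product ring gives O1, S7, C2, C9, C3 and back to O1, a five-membered ring with one oxygen, one sulfur and three carbons. S7 now has two single bonds, to C2 and O1, and the formal charges of the sulfur partner are gone. C3 and C9 are stereocentres as drawn.

At the saddle point, C2, S7, O1, C3 and C9 form a ring of five atoms, and the arrangement is endo. How high is that saddle point?

Energies are electronic, at B3LYP-D3(BJ)/def2-SVP; the barrier is counted from the complex of the two partners; each number in a solvent rests on single points at the gas-phase geometries and is set against the gas phase; 0.5 kcal/mol or less counts as about the same. The calculation finds a barrier of 18.3 kcal/mol in the gas phase for this step. The same five atoms, C2, S7, O1, C3 and C9, carry the bond changes of the step. With the conductor-like model, acetonitrile lowers the barrier by 0.2 kcal/mol; toluene lowers it by 0.2 kcal/mol: both count as about the same as in the gas phase. With SMD, acetonitrile lowers the barrier by 1.1 kcal/mol; toluene lowers it by 1.0 kcal/mol. The two continuum models part most for acetonitrile: SMD gives a barrier 0.9 kcal/mol lower than the conductor-like model. By charge is meant the IAO charge. The labelled atoms are C2, S7 and O1 of the sulfur partner and C3 and C9 of the reacting double bond, and at them C2-C9 and O1-C3 form, and C2-S7 and C9-C3 drop to a single bond. Signs aside, the labelled atoms bear 0.49 e less charge at the transition state than at the reactant end of the path. Take 100 steps computed alike whose labelled atoms bear over 0.10 e less charge, signs aside, at the transition state: acetonitrile in the conductor-like model lowers the barrier in 31 of them, leaves it about the same in 35 and raises it in 34; this step is among the 35 with about the same barrier; in SMD acetonitrile lowers this step's barrier. With the geometries unchanged, a better level, ωB97M-V/def2-TZVP, gives this step a gas-phase barrier of 25.3 kcal/mol.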